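An imine carbon with two hydrogens meets a diene carbon that carries a methyl group and an aminovinyl group: `N=[CH2:6].C=C(N)[C:7](C)=[CH2:9]>>[H]/N=[CH:6]/[C:7](C)(C(=C)N)[CH3:9]`.

What changes in this step is this: a carbon-carbon bond forms, a carbon-hydrogen bond forms, a carbon-hydrogen bond breaks and a carbon-carbon double bond becomes a single bond; the class of this step holds steps that start from two molecules, taken from a public data set and computed anew, that share one pattern of such changes with it. In the steps of one class the same bonds change and the same ones share an atom; the members have at most 10 non-hydrogen atoms.

What are the two molecules? One, `[CH2:6]=N`, is methanimine: C6 bears H6, another hydrogen and a double bond to a nitrogen that carries one hydrogen. The other, `[CH2:9]=[C:7](C)C(=C)N`, is a diene. Its C7 bears a methyl group and a double bond to the methylene end C9, and it is joined to a vinyl carbon that carries an amino group and a methylene end of its own.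

Which bonds change between these atoms? C6-H6 breaks and C9-H6 forms: H6 passes from C6 to C9. C7-C6 forms, and C7-C9 drops to a single bond. At the saddle point C6, H6, C9 and C7 form a ring of four atoms.

What is new in the product? In `[H]/N=[CH:6]/[C:7](C)([CH3:9])C(=C)N`, C9 is a methyl group with three hydrogens, C7 bears four carbon substituents with C6 among them, and C6 now bears one hydrogen.

Barriers from the separated molecules, in electronic energy, in the gas phase, on geometries optimised at B3LYP-D3(BJ)/def2-SVP.

At B3LYP/def2-SVP this step's barrier is 62.9 kcal/mol, at B3LYP-D3(BJ)/def2-SVP 57.2 kcal/mol: a move by -5.7 kcal/mol. In its class, 86 steps computed alike, the same change comes to -5.7 kcal/mol in the median and to between -7.4 kcal/mol and -4.2 kcal/mol in eight of ten: this step lies inside that span. For a next step computed alike expect the barrier at B3LYP-D3(BJ)/def2-SVP within 1.7 kcal/mol of its barrier at B3LYP/def2-SVP plus the class's median: eight of ten or more of the counted steps lay inside. This step's own barriers, 62.9 kcal/mol at B3LYP/def2-SVP and 57.2 kcal/mol at B3LYP-D3(BJ)/def2-SVP, differ by 5.7 kcal/mol; adding the median gives 57.2 kcal/mol and leaves 0.0 kcal/mol: within the allowance. This step belongs to the 86 steps counted.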